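Student: When acetaldehyde adds across the vinyl end of this azadiene, what happens to the bonds along the way, and how high is the climb?

Tutor: Let us stand at the reactant end and simply read the structures. One partner is `C[CH:5]=O`, where the carbonyl carbon C5 carries a methyl group, an oxygen and the hydrogen H5. The other is `C=N[CH:9]=[CH2:8]`, where C9 is bonded to the nitrogen and is drawn with a double bond to the terminal methylene carbon C8. The product is `C=N[CH:9]([C:5](C)=O)[CH3:8]`. Comparing the two sides tells you what must happen. H5 leaves its carbon, so C5-H5 breaks. The same hydrogen ends up on the terminal carbon, so H5-C8 forms and C8 becomes a methyl group. The acetyl carbon attaches to the carbon next to nitrogen, so C5-C9 forms. C9-C8 drops to a single bond. The carbonyl group and the carbon-nitrogen double bond are drawn the same on both sides. The four reacting atoms H5, C5, C9 and C8 make a ring of four atoms at the transition state.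

That leaves the open questions. Where on the path does the transition state lie? How high is it? And where does each changing bond stand as we walk from one end to the other?

Two conventions before any number. For the energies, the level is B3LYP-D3(BJ)/def2-SVP in the gas phase and the energies are given in electronic energy, unless something else is named; a barrier is counted from the complex of the two partners. For the bonds, by bond order is meant the Wiberg bond order in the IAO basis.

Now look at a point close to the start of the stretch, with your eye on how long H5 is still held by C5 and on the two gaps across the ring: 4% into the stretch of the path in which the bonds change, the electronic energy at B3LYP-D3(BJ)/def2-SVP in the gas phase stands at 27.2 kcal/mol above the complex of the two partners; H5-C8 is 1.97 Å long (bond order 0.03), C5-C9 is 2.38 Å long (0.09), C5-H5 is 1.13 Å long (0.85).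

Next, where is the top? According to the computed path, the transition state comes at 40% of the stretch of the path in which the bonds change. In terms of the bonds themselves, judged by how far the bond changes have come, the transition state is central. As for the shape of the profile, the path has a single stage.

You also asked about each bond separately. C5-H5 reaches half of its change at 39% of the stretch of the path in which the bonds change. For the hydrogen's new bond, H5-C8 reaches half of its change at 42% of that stretch, and for the carbon-carbon bond, C5-C9 reaches half of its change at 50% of that stretch.

Then move to the product side of the top and ask where H5 now sits and what gap remains between the two carbons: 76% into the stretch of the path in which the bonds change, the electronic energy at B3LYP-D3(BJ)/def2-SVP in the gas phase stands at 19.2 kcal/mol above the complex of the two partners; H5-C8 is 1.11 Å long (bond order 0.90), C5-C9 is 1.91 Å long (0.68), C5-H5 is 1.89 Å long (0.04).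

Finally, the height. The path's own top corresponds to a barrier of 55.5 kcal/mol in electronic energy above the complex of the two partners at B3LYP-D3(BJ)/def2-SVP in the gas phase. Re-evaluating the energy on the same geometries yields a barrier of 61.6 kcal/mol in electronic energy above the complex of the two partners at ωB97M-V/def2-TZVP//B3LYP-D3(BJ)/def2-SVP in the gas phase.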